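Student: How high is the barrier of this step?

Tutor: Let us begin with the drawing, `[C@H]12[C@@H](CN(c3c(c4c(cc3F)c(=O)c(cn4C3CC3)C(O)=O)OC)C2)CCCN1[C@@H](O)Cn1[c:9]([Cl:5])nc([N+]([O-])=O)c1.C[NH:2]C>>O=[N+]([O-])c1n[c:9]([NH+:2](C)C)n(C[C@@H](N2CCC[C@@H]3CN(C[C@@H]32)c2c(F)cc3c(n(C4CC4)cc(c3=O)C(O)=O)c2OC)O)c1.[Cl-:5]`. One ring of the substrate has five members, two of them nitrogens, and one of its carbons carries a nitro group. C9 lies between the two ring nitrogens and bears Cl5. One of those nitrogens carries the side chain that joins this ring to the rest of the substrate. N2 in the dimethylamine bears two methyl groups and one hydrogen. As drawn, the step is an attack of a neutral amine on a heteroaryl carbon that carries chlorine. C9-N2 forms and C9-Cl5 breaks. In the product N2 carries a positive charge, and Cl5 is a chloride anion.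

So we have some questions to put. How high does the saddle point stand? In which kind of energy? Counted from which zero?

In what follows, the scale is gas-phase electronic energy, from the isolated molecules, save where noted. Behind energies and structures stands OrbMol v2, which is a neural network potential. The computation gives a 25.0 kcal/mol barrier, in electronic energy, above the separated molecules. The path was traced from one starting conformer.

That answers for the bare electronic energy. The next kind of energy to look at is free energy, with its low modes treated after Grimme. This treatment places each vibration between a plain oscillator and a free rotor, the closer to the rotor the softer the vibration. Next comes a 39.5 kcal/mol barrier, in free energy (1 atm, 298 K, Grimme's treatment of low modes), above the separated molecules. Free energy instead of electronic energy raises the barrier from the isolated molecules by 14.5 kcal/mol.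

From where is the barrier counted: the separate molecules, or the pair that they form? That pair gives a 33.6 kcal/mol barrier, in electronic energy, above the complex of both partners. Counting from the complex of both partners instead of the isolated molecules puts 8.6 kcal/mol on the electronic barrier. The same pair also gives a 35.7 kcal/mol barrier, in free energy, above the complex of both partners.

Where does the step go? It has a -16.6 kcal/mol reaction energy, in electronic energy, between the two end minima, with the products still together as an ion pair (a count that starts at the reactant complex). The potential approximates ωB97M-V in def2-TZVPD. To match DFT on similar steps, the energy of the saddle point was lowered by three tenths of a kcal/mol.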